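`CC/[CH:9]=[N+:8](/C)[O-:3].C[C:5]#[C:4]CC#N`

The ring in which the bonds change has five atoms, O3, N8 and C9 from one molecule and C4 and C5 from the other, as drawn in `CC/[CH:9]=[N+:8](/C)[O-:3].C[C:5]#[C:4]CC#N>>CC[C@H:9]1[N:8](C)[O:3][C:5](C)=[C:4]1CC#N`. The molecule that supplies O3, N8 and C9 is a nitrone: C9 is double-bonded to N8, which carries a formal positive charge, and O3 is singly bonded to N8 and carries a formal negative charge. C9 bears one hydrogen and an ethyl group, and N8 bears a methyl group. The other molecule is an alkyne with a triple bond between C4 and C5, and neither of these two carbons bears a hydrogen. C5 bears a methyl group, while C4 bears a methylene group that carries a cyano group. In the reaction, the new bond C9-C4 forms at one end of the alkyne and the new bond O3-C5 forms at the other. C9-N8 drops to a single bond, and C4-C5 drops to a double bond. The product is a ring of five atoms with no formal charges and one carbon-carbon double bond, and C9 in it is a stereocentre. This reaction's class has a card (the numbers of one class's reactions, counted together), which rests on 57 reactions of our own computing; each is, as drawn, a 1,3-dipolar cycloaddition of a nitrone to an alkyne; they all pair a nitrone with a disubstituted alkyne. All energies here are electronic, at ωB97M-V/def2-TZVP//B3LYP-D3(BJ)/def2-SVP in the gas phase, and a barrier is measured from the separated molecules. From 6.5 kcal/mol to 14.5 kcal/mol run the middle eight tenths of the card's barriers; the median of all is 12.0 kcal/mol. As an estimate for a member left out, the median of the others has a mean absolute error of 2.3 kcal/mol; for 61% of the members it lies within two kcal/mol. For this reaction, left out of the count, the card says 11.9 kcal/mol. For this reaction the calculation gives a barrier of 12.6 kcal/mol. Held against the range that eight in ten of the card's barriers fill, this barrier lies inside it. By 0.7 kcal/mol the estimate is too low: a miss smaller than the card's mean error, 2.3 kcal/mol. At the saddle point, for C9-C4 the card's middle eight tenths run from 2.07 Å to 2.28 Å, the card's estimate is 2.20 Å, the calculated length 2.20 Å; for O3-C5 the card's middle eight tenths run from 2.02 Å to 2.32 Å, the card's estimate is 2.12 Å, the calculated length 2.13 Å.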